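Groups at the reacting atoms, straight off the drawing of `C[C:9]#[N+:2][S-:1].CC[C:7]#[C:5]C(=O)OC>>CC[c:7]1[c:9](C)[n:2][s:1][c:5]1C(=O)OC`: a methyl group on C9, an ethyl group on C7, an ester group on C5. As drawn, from left to right, this step is a 1,3-dipolar cycloaddition of a nitrile sulfide to an alkyne.

The nitrile sulfide is a chain of four heavy atoms: the methyl carbon, C9, N2, S1. C9 and N2 are joined by a triple bond. N2 carries a formal positive charge. S1 carries a formal negative charge, is bonded to N2 alone and forms the open end of the chain. The two formal charges stand on neighbouring atoms, and the molecule as a whole is neutral.

The alkyne has two different ends. C7 and C5 share the triple bond, and neither carries a hydrogen. C7 bears the ethyl group, a chain of two carbons. C5 bears the ester group, attached through its carbonyl carbon, with the methoxy group on the far side of that carbon.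

Now the bonds. C9-C7 forms, joining the nitrile carbon to the alkyne carbon with the ethyl group. S1-C5 forms, joining the sulfur end of the chain to the alkyne carbon with the ester group. Two bonds form and none breaks as drawn. The drawn triple bonds C9-N2 and C7-C5 both end up as ring bonds. The methyl, ethyl and ester groups keep their own bonds on both sides of the arrow, and every atom of both molecules stays in the product.

New in the product is a five-membered ring of three carbons, one nitrogen and one sulfur, with the nitrogen and the sulfur as neighbours. The drawing of it carries no formal charges.

In this class two molecules meet at the saddle point; level, geometries and harmonic frequencies: B3LYP-D3(BJ)/def2-SVP; ideal gases, 298.15 K, 1 atm each; barriers count from the separated molecules. Added here are the changes in zero-point energy and thermal enthalpy and the entropy term, which is minus the temperature times the change in entropy. In electronic energy 7.2 kcal/mol, in free energy 20.5 kcal/mol: this reaction's correction comes to +13.3 kcal/mol. By itself the entropy term is +12.9 kcal/mol: two molecules that moved freely are one unit at the saddle point, and that motion is now vibration. 337 reactions of the class are counted: their median correction is +12.0 kcal/mol, and four of five run from +10.6 kcal/mol to +13.8 kcal/mol; here it lies inside that range. A margin of 1.8 kcal/mol around the electronic barrier plus 12.0 kcal/mol took in at least four in five of these reactions: keep it for a further reaction. Here: 7.2 kcal/mol plus 12.0 kcal/mol makes 19.2 kcal/mol, against 20.5 kcal/mol computed: 1.3 kcal/mol apart, inside the margin.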